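What am I looking at in this step, and how far does its barrier depend on the kind of calculation?

Let us read the drawing, `FC(F)[C:8]#[N+:4][S-:7].C[C:2](C)=[CH:3]C1CC1>>C[C:2]1(C)[S:7][N:4]=[C:8](C(F)F)[C@H:3]1C1CC1`, and begin with the groups on and next to the atoms that react. The step drawn here, read from left to right, is a 1,3-dipolar cycloaddition of a nitrile sulfide to an alkene.

The nitrile sulfide `FC(F)[C:8]#[N+:4][S-:7]` has a linear-drawn chain of three atoms, running C8, N4, S7. C8 carries a difluoromethyl group, whose carbon holds two fluorines and one hydrogen. C8 and N4 are joined by a triple bond. N4 bears a formal positive charge and S7 a formal negative charge, and neither of these two atoms carries any further group.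

The alkene `C[C:2](C)=[CH:3]C1CC1` has its double bond between C2 and C3. C2 carries two methyl groups and no hydrogen. C3 carries one hydrogen and a cyclopropyl group, whose three-membered ring is still intact in the product.

Two bonds form in this step. C8-C3 is a new carbon-carbon bond, joining the carbon with the difluoromethyl group to the carbon with the cyclopropyl group. S7-C2 is a new bond from sulfur to the carbon with the two methyl groups. C8-N4 drops to a double bond, and C3-C2 drops to a single bond.

The product holds a new five-membered ring of one sulfur, one nitrogen and three carbons, with the sulfur still bonded to the nitrogen and no formal charge left. C3 is drawn as a stereocentre with one defined configuration.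

Counted from the complex of the two partners: electronic energies, gas phase, geometries from B3LYP-D3(BJ)/def2-SVP throughout. The two molecules first bind to a complex that lies 8.8 kcal/mol below them at B3LYP-D3(BJ)/def2-SVP; from the separated molecules the saddle point stands at 0.8 kcal/mol: the barriers here count from the complex, where the climb starts. The depth of the complex is no sharp number here: in a double-zeta basis close partners borrow each other's basis functions, and that lowers both the complex and the transition state by a few kcal/mol against the separated molecules. This step's barrier reads 9.6 kcal/mol at B3LYP-D3(BJ)/def2-SVP and 10.4 kcal/mol at B3LYP-D3(BJ)/def2-TZVP, a move by +0.8 kcal/mol. Among the 667 steps of its class computed alike the median move is +0.7 kcal/mol; between +0.1 kcal/mol and +1.1 kcal/mol lie eight of ten: this step lies inside that span. For a next step of this class computed alike: add the class's median to the barrier at B3LYP-D3(BJ)/def2-SVP and allow for 0.6 kcal/mol: in eight of ten or more of these steps the sum lay that near the barrier at B3LYP-D3(BJ)/def2-TZVP. For this step the sum is 10.3 kcal/mol and the barrier at B3LYP-D3(BJ)/def2-TZVP 10.4 kcal/mol: 0.1 kcal/mol apart, within the allowance; with nothing added the two barriers lie 0.8 kcal/mol apart; this step is itself among the 667 steps counted.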